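In the substrate `CC(=CC(C/C(=C/[C@@H](O)[C@H]1[C:8](=[CH2:3])C(=O)OC1)C)=O)C`, C3 is a terminal methylene carbon, double-bonded to the ring carbon C8, and C8 also carries a ring carbonyl group. In the tert-butyl radical `C[C:6](C)C`, the radical centre C6 bears three methyl groups. The step as drawn is `C(/CC(C=C(C)C)=O)(=C\[C@@H](O)[C@@H]1COC([C:8]1=[CH2:3])=O)C.[C:6](C)(C)C>>[CH2:3]([C:8]1[C@H]([C@@H](/C=C(/CC(C=C(C)C)=O)C)O)COC1=O)[C:6](C)(C)C`. In kind, the step is an attack of a carbon radical on the methylene end of an alkene that bears a carbonyl group. The C3-C6 bond forms, and C3-C8 turns into a single bond. The product `O1C[C@H]([C:8](C1=O)[CH2:3][C:6](C)(C)C)[C@H](O)/C=C(/CC(C=C(C)C)=O)C` carries its radical centre on C8, next to the carbonyl group.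

The forecaster reasoned that the tert-butyl radical is electron rich and strongly nucleophilic. It reasoned that the alkene is electron poor, with its acceptor orbital concentrated on C3. Such a polar match should lower the barrier substantially and make the transition state early. The forecaster expected the only penalty to come from the methyl groups on C6, since that centre should begin to pyramidalise. The forecaster reasoned that the favourable contact between the partners must be overcome. It expected the entropy lost in a tighter transition state to add a further cost. The forecaster concluded that the forming bond should stay long in so early a transition state.

At the transition state the computation returns C3-C6 of length 2.36 Å at the saddle and a C3-C8 distance of 1.35 Å in the transition structure. For the forming bond, the guess of 2.38 Å for C3-C6 is 0.02 Å longer than the calculated value. The reactant alkene has C3-C8 of length 1.33 Å at the path's start. The product has a C3-C6 distance of 1.56 Å at the path's end and a C3-C8 distance of 1.48 Å at the product end.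

Both energies and geometries were taken from OrbMol v2, a neural network potential. For the energies, gas-phase free energy (1 atm, 298 K, low modes treated after Grimme) is meant, measured from the complex of the two partners. How high is the climb? The computation finds a 2.6 kcal/mol barrier. The blind guess of 6.0 kcal/mol for the barrier lies 3.4 kcal/mol over the calculated value. The step comes out with a -23.4 kcal/mol reaction energy, from the first minimum to the last. Just one starting arrangement and conformer of the partners was followed. The potential aims to copy ωB97M-V in def2-TZVPD.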